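`Cl[C:5]#[N+:8][O-:1].CCO[C:3]1=[CH:9]C(=O)CCC1>>CCO[C@:3]12CCCC(=O)[C@H:9]1[C:5](Cl)=[N:8][O:1]2`

`[CH:5]#[N+:8][O-:1].CCO[C:3]1=[CH:9]C(=O)CCC1>>CCO[C@@:3]12CCCC(=O)[C@@H:9]1[CH:5]=[N:8][O:1]2`

Read from left to right, both reactions drawn here are of one class: each is a 1,3-dipolar cycloaddition of a nitrile oxide to an alkene.

The chloro member and the hydrogen member share the same alkene and the same reacting atoms. The alkene is a six-membered carbon ring that bears a ketone; its C3-C9 double bond carries an ethoxy group on C3 and one hydrogen on C9, and C9 is bonded to the ketone carbon. The nitrile oxide is an open chain of three atoms, C5, N8 and O1: C5 is triple-bonded to N8, which carries a positive formal charge, and N8 is singly bonded to O1, which carries a negative one. In both members two bonds form, C5-C9 and O1-C3, and no bond is drawn as breaking: C5-N8 drops to a double bond and C3-C9 drops to a single bond. The one group that is changed sits on C5: a chlorine atom in the chloro member, a hydrogen atom in the hydrogen member. C5 is itself a reacting atom, one end of the new bond C5-C9. Each product is a bicycle in which a five-membered ring of O1, N8, C5, C9 and C3 shares the C3-C9 bond with the six-membered carbon ring; the ethoxy group stays on C3, and the group on C5 stays there too.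

Every barrier below is an electronic energy in the gas phase; the zero of both barriers is the separated molecules; each structure is the one optimised at B3LYP-D3(BJ)/def2-SVP, whatever the level of its energy; a gap is called only where it is larger than 1.0 kcal/mol.

For the chloro member the barrier at B3LYP-D3(BJ)/def2-SVP is 3.7 kcal/mol, for the hydrogen member it is 9.7 kcal/mol; the chloro member's is the lower by 6.0 kcal/mol.

The chloro member comes to a barrier of 8.9 kcal/mol at ωB97M-V/def2-TZVP, the hydrogen member to one of 14.1 kcal/mol; between the two lies a gap of 5.2 kcal/mol, the chloro member being the lower.

The change from B3LYP-D3(BJ)/def2-SVP to ωB97M-V/def2-TZVP moves the chloro member's barrier by +5.2 kcal/mol and the hydrogen member's by +4.4 kcal/mol: the gap (the hydrogen member's barrier less the chloro member's) goes from +6.0 kcal/mol to +5.2 kcal/mol and so moves by 0.8 kcal/mol.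

Taking the counted pairs of the class together, 781 pairs of 884 reactions, by size, the median move is 4.8 kcal/mol for a barrier and 0.3 kcal/mol for a gap, and eight gaps of ten move by 0.6 kcal/mol or less; the order that is called at B3LYP-D3(BJ)/def2-SVP, in 445 pairs, stands at ωB97M-V/def2-TZVP in 409, is turned round in none and is too close to call in 36; this pair is one of those counted.

Turning to a further pair of the class, carry the gap over from B3LYP-D3(BJ)/def2-SVP to ωB97M-V/def2-TZVP unchanged and allow 0.6 kcal/mol, which covers eight cases of ten; against a gap's 0.3 kcal/mol, a barrier's own median move is 4.8 kcal/mol: twice as much or more; the 0.6 kcal/mol comes from the spread of the gaps' moves and says nothing of the error of either level.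

Here the gap moves by 0.8 kcal/mol, which is beyond the allowance of 0.6 kcal/mol; the order of the two holds, with the chloro member the lower at B3LYP-D3(BJ)/def2-SVP as at ωB97M-V/def2-TZVP.

How often such an estimate holds was counted on some computed cases of the class; for further cases it may hold less often.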